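`C[SiH:7](C)[CH2:4][CH:9]=[O:2]>>C[SiH:7](C)[O:2][CH:9]=[CH2:4]`

`C[SiH:7](C)[CH2:4][C:9](C1CC1)=[O:2]>>C[SiH:7](C)[O:2][C:9](C1CC1)=[CH2:4]`

The two reactions drawn here belong to one class: read from left to right, each is a 1,3-shift of a silyl group from carbon to oxygen.

The single change between the two structures is the group on C9: a hydrogen atom in the hydrogen member, a cyclopropyl ring in the cyclopropyl member. The reactant of the hydrogen member is an aldehyde, that of the cyclopropyl member a ketone. In each, C9 carries the carbonyl oxygen O2 and the methylene carbon C4, and C4 is bonded to the silicon atom Si7, which bears two methyl groups and one hydrogen atom. In both reactions the Si7-O2 bond forms and the Si7-C4 bond breaks; C4-C9 rises to a double bond and C9-O2 drops to a single bond. The varied group sits on an atom that neither gains nor loses a bond, next to C4 and O2, which do. Each product is a silyl enol ether with a terminal methylene group at C4, and in the cyclopropyl member the ring remains on C9.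

At 1.0 kcal/mol or less a gap counts as too close to call; every barrier below is computed at B3LYP-D3(BJ)/def2-SVP in the gas phase; the zero of both barriers is the reactant at its lowest located minimum; both kinds of energy rest on the geometries computed at B3LYP-D3(BJ)/def2-SVP, and the harmonic frequencies are computed there too; a zero-point-corrected energy holds the electronic energy and the zero-point energy of the harmonic vibrations. The hydrogen member's barrier stands at 35.0 kcal/mol and the cyclopropyl member's at 32.9 kcal/mol in electronic energy: the cyclopropyl member has the lower barrier, by 2.1 kcal/mol. The hydrogen member comes to a barrier of 34.3 kcal/mol in the zero-point-corrected energy, the cyclopropyl member to one of 32.1 kcal/mol, a gap of 2.2 kcal/mol with the cyclopropyl member as the lower. With the change of the kind of energy the hydrogen member's barrier moves by -0.7 kcal/mol and the cyclopropyl member's by -0.8 kcal/mol: the gap (the cyclopropyl member's barrier less the hydrogen member's) goes from -2.1 kcal/mol to -2.2 kcal/mol and so moves by 0.1 kcal/mol. Across 196 counted pairs of 185 reactions in this class, barriers move by 0.9 kcal/mol in the median, gaps by 0.2 kcal/mol, each taken without its sign; in eight of ten pairs the gap moves by 0.3 kcal/mol at most; the order that is called in electronic energy, in 127 pairs, stands in the zero-point-corrected energy in 122, is turned round in none and is too close to call in 5; this pair is one of those counted. When a further pair of the class is taken up, the gap in electronic energy stands for the gap in the zero-point-corrected energy, give or take 0.3 kcal/mol in eight cases of ten; a barrier by itself moves by 0.9 kcal/mol in the median, at least twice as far as a gap (0.2 kcal/mol); the 0.3 kcal/mol comes from the spread of the gaps' moves and says nothing of the error of the harmonic treatment. With 0.1 kcal/mol, the move of this pair's gap lies within the allowance of 0.3 kcal/mol; the order of the two holds, with the cyclopropyl member the lower in electronic energy as in the zero-point-corrected energy.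

How often such an estimate holds was counted on some computed cases of the class; for further cases it may hold less often.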